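We begin at the reactant end of the path, and we write the step out in full on the board: `FC(F)(F)[C:2]#[N+:8][O-:4].C[C:5](C1CC1)=[S:6]>>C[C@@:5]1(C2CC2)[O:4][N:8]=[C:2](C(F)(F)F)[S:6]1`. As drawn, from left to right, this step is a 1,3-dipolar cycloaddition of a nitrile oxide to a thiocarbonyl group. Let us read the left side slowly. In the nitrile oxide, C2 carries the trifluoromethyl group and stands in a triple bond to N8; N8 carries O4, and the drawing puts a formal positive charge on N8 and a formal negative charge on O4. That gives us a chain of three atoms: C2, N8 and O4. On the other side, C5 carries a methyl group and a cyclopropyl ring and stands in a double bond to S6. Now the right side. We find one new ring of five atoms, running C5, O4, N8, C2, S6 and back to C5. The methyl group and the cyclopropyl ring both stay on C5, and the trifluoromethyl group stays on C2. Two bonds form: C2-S6 and O4-C5. S6-C5 drops to a single bond. C2-N8 is drawn triple on the left and double on the right. Each end of the three-atom chain meets one atom of the thiocarbonyl group: C2 meets S6, and O4 meets C5.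

Two bonds, then, and a path to walk along. We settle our terms here. The bond orders are of Wiberg's kind, in the IAO basis. The level is B3LYP-D3(BJ)/def2-SVP in the gas phase and the energies are given in electronic energy, unless something else is named; a barrier is counted from the complex of the two partners.

In the calculation we look at C2 and S6, and at O4 and C5. At 25% of the stretch of the path in which the bonds change the electronic energy at B3LYP-D3(BJ)/def2-SVP in the gas phase is 8.1 kcal/mol above the complex of the two partners, with C2-S6 at 2.33 Å (bond order 0.32), O4-C5 at 2.77 Å (0.11). Where does the transition state lie? The transition state lies at 26% of the stretch of the path in which the bonds change. How high is the barrier? The calculation gives an 8.2 kcal/mol barrier in electronic energy above the complex of the two partners at B3LYP-D3(BJ)/def2-SVP in the gas phase. Beside it stands a 10.9 kcal/mol barrier in electronic energy above the complex of the two partners at ωB97M-V/def2-TZVP//B3LYP-D3(BJ)/def2-SVP in the gas phase.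

How far have the bond changes come at the transition state? Judged by how far the bond changes have come at the transition state, 22% on average (under 40% early, over 60% late), the transition state is early; the per cent of the stretch says where it lies on the way, which is another measure. Which of the two new bonds has come further there? C2-S6 is further along than O4-C5 at the transition state. Do C2-S6 and O4-C5 change together, or one after the other? Along the path C2-S6 changes before O4-C5. At what point of the stretch does each of them reach its midpoint? C2-S6 is half changed at 37% of the stretch of the path in which the bonds change, and O4-C5 is half changed at 70% of that stretch. The path runs in one stage.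

Now we turn to O4-C5 once more, the bond that closes the ring on C5, and we keep C2-S6 in view. At 76% of the stretch of the path in which the bonds change the electronic energy at B3LYP-D3(BJ)/def2-SVP in the gas phase is 11.2 kcal/mol below the complex of the two partners, with C2-S6 at 1.83 Å (bond order 0.94), O4-C5 at 2.01 Å (0.53). The point at 76% of that stretch is not the path's end: its energy stands 21.7 kcal/mol above the minimum at the product end of the path. For the whole step the calculation finds a reaction energy of -32.9 kcal/mol in electronic energy between the minima at the two ends of the path at B3LYP-D3(BJ)/def2-SVP in the gas phase. For steps of this kind the more reliable ωB97M-V/def2-TZVP puts the reaction energy about 10 kcal/mol lower than B3LYP-D3(BJ)/def2-SVP does, which would make it about -43 kcal/mol for this step.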